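Begin with what does not take part. On both sides of this step the palladium carries the same chelating diimine, which forms a five-membered ring through the metal, and each imine nitrogen holds an aryl ring with methyl groups at both ortho positions. Out on the carbon chain hangs the same pyrazine ring, and that ring carries a methoxy group beside a sulfonamide nitrogen, which leads on through sulfur to a phenyl ring. None of that changes its connections.

Here is the step itself, start on the left and end on the right: `[Pd+:2]<-1([CH2:1][CH2:4]c2nc(c(nc2)NS(=O)(c2ccccc2)=O)OC)<-[N:3](=C(C)\C(C)=[N:6]1\c1c(C)cccc1C)/c1c(cccc1C)C>>[PdH+:2]<-1<-2(<-[CH:4](c3cnc(NS(c4ccccc4)(=O)=O)c(n3)OC)=[CH2:1]2)<-[N:6](=C(C)\C(=[N:3]1\c1c(C)cccc1C)C)/c1c(cccc1C)C`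

Arrows mark atoms through which ligands lend electrons to the metal, and neighbouring carbons with arrows are held side-on as one unit. What kind of step is this? What happens here is the loss of a beta hydrogen from a cationic palladium alkyl to the metal. What sits on the metal at the start? At the start Pd2 holds a diaryl diimine. Beside it stands the alkyl chain, with C1 on the metal and C4 next along, and C4 carries both the pyrazine ring and H4. The origin of both energies and geometries is OrbMol v2, a neural network potential.

Which atoms move? In the drawing Pd2-H4 forms while C4-H4 breaks; C4 joins Pd2 as part of the bound alkene. You can also read C1-C4 as a single bond on the left and a double bond on the right. What has the drawing left unsaid at the start? The drawing omits it, but at the start H4 and C4 are already held by Pd2, an agostic contact. And which partner faces which across the metal? On Pd2, C1 lies opposite N3 at the start and the former H4 opposite N6 at the end, and no rearranged form was computed.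

Now walk through the three points, following H4 first. Before the step C4-H4 is 1.26 Å, at the saddle point 1.67 Å. Pd2-H4 passes from 1.54 Å at the transition state to 1.52 Å after the step. Then take the carbons. Before the step Pd2-C4 is 2.23 Å, at the saddle point 2.21 Å. Pd2-C1 passes from 2.01 Å before the step to 2.09 Å at the saddle point and to 2.22 Å after the step. C1-C4 is 1.47 Å before the step, 1.41 Å at the saddle point and 1.37 Å after the step. What of the diimine? Pd2-N3 runs from 2.13 Å before the step to 2.10 Å in the transition structure and to 2.05 Å after the step. At the saddle point Pd2-N6 reads 2.13 Å; it is 2.07 Å before the step and 2.19 Å after the step. The angle C1-Pd2-N6 is 107° before the step, 102° at the transition state and 96° after the step.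

What about the energies? OrbMol v2 imitates ωB97M-V/def2-TZVPD; a small network trained at that level on similar steps corrected the electronic energies. The complex bears one positive charge, with no counterion. Gas-phase electronic energy is meant, measured from the first minimum, unless noted. The step asks for a climb of 1.8 kcal/mol in electronic energy to the saddle point, and you can write down 2.4 kcal/mol as the free energy of activation at 298 K and one atmosphere (low modes treated after Grimme). The barrier rests on one initial conformer. Zero-point energy is missing from the electronic energies, and a hydrogen moves in this step. The correction enters the electronic energy only, and the thermal terms are the potential's own.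

And where does the step end up? The end minus the start comes to -0.4 kcal/mol in electronic energy, and the two count as level. In free energy at 298 K, the end minus the start is 1.2 kcal/mol. How far can you lean on these figures? One barrier of the step, forward or back, is near the error of the method.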